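I start with what the forecaster had. It could see the structures, the bonds that change, the level and the medium. It could see no number from the calculation.

The step as drawn is `CCC(=O)/[CH:3]=[CH:5]\C.C[C:4](=[O:8])[O:10][OH:7]>>CCC(=O)[C@@H:3]1[C@H:5](C)[O:7]1.C[C:4]([OH:8])=[O:10]`.

The step drawn here, read from left to right, is an epoxidation of an alkene by a peracid (the Prilezhaev reaction).

Partner A is `C/[CH:5]=[CH:3]\C(=O)CC`, which bears C3 and C5, and partner B is `C[C:4](=[O:8])[O:10][OH:7]`, which bears H7, C4, O7, O8 and O10.

I read the drawing before anything else. C3 carries the carbonyl group and C5 carries the methyl group. A double bond joins the two. O7 carries H7 and is bound to O10. O10 is bound to C4, and C4 also carries O8 as its carbonyl oxygen. C5-O7 and C3-O7 form. The first product has a three-membered ring. H7-O8 forms, while O7-H7 and O7-O10 break. C5-C3 drops to a single bond. O10-C4 rises to a double bond, and C4-O8 drops to a single bond.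

Now the forecaster's line. The forecaster reasoned that the neighbouring ketone would make the alkene electron-poor. It expected the oxygen transfer to be slower than for a simple alkene. It judged that the methyl group on C5 would compensate only slightly. It assumed an entropic cost for joining two molecules in a tight cycle. It expected a barrier distinctly above that of an ordinary alkene.

The forecaster pictured H7 still bound to O7 at the saddle point. It expected that bond to be only slightly stretched. It expected H7 to reach across to O8 over a gap still open. The proton should finish its move past the saddle point. The forecaster reasoned that the deactivated alkene would push the saddle later along the oxygen transfer. It also reasoned that the proton would stay largely on O7. It concluded that the transition state would be central overall.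

That is the forecast. I turn to the calculation and take one question at a time.

How high is the climb? What follows is free energy (low modes after Grimme, 1 atm) at PBE0-D3(BJ)/def2-TZVP on geometries from B3LYP-D3(BJ)/def2-SVP in the gas phase, with each barrier counted from the separated molecules, wherever nothing else is named. I begin with the cost of reshaping the two molecules. The electronic distortion energy of partner A at B3LYP-D3(BJ)/def2-SVP in the gas phase, 2.0 kcal/mol, is smaller than that of partner B, 28.7 kcal/mol. Then the partners meet, and the 2.0 kcal/mol of electronic energy to distort partner A, the 28.7 kcal/mol of electronic energy to distort partner B and the electronic interaction energy of -17.4 kcal/mol between them add up to the barrier of 13.3 kcal/mol in electronic energy above the separated molecules at B3LYP-D3(BJ)/def2-SVP in the gas phase. The climb itself comes out as a 30.1 kcal/mol barrier at PBE0-D3(BJ)/def2-TZVP//B3LYP-D3(BJ)/def2-SVP in the gas phase, in free energy (low modes after Grimme, 1 atm), above the separated molecules. The blind forecast of 30.0 kcal/mol for the barrier in free energy (low modes after Grimme, 1 atm) above the separated molecules at PBE0-D3(BJ)/def2-TZVP//B3LYP-D3(BJ)/def2-SVP in the gas phase proved 0.1 kcal/mol too low, which counts as a hit.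

Where does the step end? The calculation places it at a reaction energy of -48.0 kcal/mol at PBE0-D3(BJ)/def2-TZVP//B3LYP-D3(BJ)/def2-SVP in the gas phase, in free energy (low modes after Grimme, 1 atm), between the separate, relaxed molecules of the two sides.

What kind of saddle point is this? It has the ketone carbonyl group s-cis to the reacting double bond, and it has a single imaginary frequency of 438i cm-1. Along the path the bonds change in one stage.

Where is H7? Its bond to O7 goes from O7-H7 at 0.99 Å at the reactant end of the path to O7-H7 at 1.02 Å at the transition state. The forecast of 1.02 Å for O7-H7 proved exactly right, which counts as a hit.

And the contact on the other side? The optimised structure has H7-O8 at 1.57 Å. The forecast of 1.60 Å for H7-O8 proved 0.03 Å too long, which counts as a hit.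

I move to the heavy atoms. The ring bonds stand at C5-O7 at 2.01 Å and C3-O7 at 2.07 Å. The peroxide link goes from O7-O10 at 1.43 Å at the reactant end of the path to O7-O10 at 1.85 Å at the transition state.

Lengths alone leave me short, so I need bond orders and charges. The charges are IAO charges and the bond orders are of Wiberg's kind, in the IAO basis, at B3LYP-D3(BJ)/def2-SVP.

Does charge move between the partners? Yes: partner A has given up 0.31 e of charge at the transition state, and partner B has taken up 0.31 e of charge at the transition state.

At O7, the bond order of O7-O10 at the transition state, 0.50, is smaller than that of O7-H7, 0.68.

How far has each bond come? C5-O7 has covered 37% of the way to its product bond order at the transition state, and C3-O7 has covered 34% of the way to its product bond order. For the peroxide link, O7-O10 has covered 48% of the way to its product bond order. At the proton, H7-O8 has covered 16% of the way to its product bond order, and O7-H7 has covered 15% of the way to its product bond order.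

Now the whole picture of the saddle point. The several forming and breaking bonds have made 30% of their change in bond order on average. The blind forecast that the transition state would be central does not hold: the saddle point is early.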